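`C[N+:5](=[CH2:2])[CH-:9]/[CH:8]=[C:10](/C(=O)C(F)(F)F)[CH3:4]`

Two bonds are at stake in this step, H4-C4 and H4-C2, and you can read both off the reaction: `C[N+:5](=[CH2:2])[CH-:9]/[CH:8]=[C:10](/C(=O)C(F)(F)F)[CH3:4]>>C[N:5]([CH3:2])/[CH:9]=[CH:8]\[C:10](C(=O)C(F)(F)F)=[CH2:4]`. H4-C4 breaks and H4-C2 forms. As drawn, from left to right, this step is a [1,6] shift of hydrogen from a methyl group, cis to the dipole on the far carbon of the vinyl group, to the methylene end of a vinyl azomethine ylide, giving an N-methyl-1-aminodiene.

What sits on and around the reacting atoms? C4 is the methyl carbon on C10, and C10 also carries a carbonyl group that bears a trifluoromethyl group. C2 is the methylene carbon on N5. N5 carries a formal positive charge and a methyl group, and its neighbour C9 carries a formal negative charge. C8 links C9 to C10. Now compare the two sides of the drawing. C4-C10 rises to a double bond, C8-C9 rises to a double bond, C10-C8 drops to a single bond and N5-C2 drops to a single bond.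

So H4 has to cross from C4 to C2. How stretched are its two bonds on the way? The reactant end of the path has an H4-C4 distance of 1.11 Å at the reactant end of the path, and the product end has an H4-C2 distance of 1.11 Å at the product end of the path. The saddle point between them shows H4-C2 at 1.44 Å and H4-C4 at 1.31 Å at the transition state.

To compare the bonds, note that bond orders are Wiberg bond orders in the IAO basis and charges are IAO charges, at B3LYP-D3(BJ)/def2-SVP. How far has each one come? H4-C2 has made 41% of its change in bond order at the transition state, and H4-C4 has made 42% of its change in bond order. At the transition state, H4-C4 and H4-C2 are about equally far along, with a synchronicity of 0.98 at the transition state. And the four bonds of the carbon and nitrogen framework? The same structure has C8-C9 with a bond order of 1.52 at the transition state and C10-C8 with a bond order of 1.31. At the two ends of the chain you find C4-C10 with a bond order of 1.27 and N5-C2 with a bond order of 1.25.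

How much charge does the travelling hydrogen carry? The calculation has H4 with a charge of 0.12 e at the reactant end of the path and H4 with a charge of 0.13 e at the transition state.

Where on the path does this structure lie? This is a central transition state, and along the path the bonds change in one stage.

How high is the climb? Here the level is ωB97M-V/def2-TZVP//B3LYP-D3(BJ)/def2-SVP in the gas phase, energies are told in electronic energy with zero-point energy and a barrier is measured from the minimum at the reactant end of the path, save where something else is named. The calculation gives a barrier that comes to 5.3 kcal/mol in electronic energy with zero-point energy above the minimum at the reactant end of the path at ωB97M-V/def2-TZVP//B3LYP-D3(BJ)/def2-SVP in the gas phase. What happens once a continuum medium surrounds the molecule? The barrier, counted from the minimum at the reactant end of the path, rises by 1.9 kcal/mol on the way from the gas phase into the SMD (solvation model based on density) continuum model of acetonitrile, at B3LYP-D3(BJ)/def2-SVP, in electronic energy. Back to the isolated molecule: where does the step end? The computed step closes with a reaction energy that comes to -16.7 kcal/mol in electronic energy with zero-point energy between the minima at the two ends of the path at ωB97M-V/def2-TZVP//B3LYP-D3(BJ)/def2-SVP in the gas phase.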